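The bonds to be made and broken stand in the drawing `[CH2:8]=[O+:6][O-:4].[OH2:2]>>[CH2:8]([O:6][OH:4])[OH:2]`: C8-O2 and O4-H2 form, and O2-H2 breaks. As drawn, from left to right, this step is an addition of the O-H bond of a single water or alcohol molecule across a carbonyl oxide, computed in the gas phase. The carbonyl oxide on the left is an open chain of three heavy atoms. C8, a methylene end bearing two hydrogens, is double-bonded to O6, which carries the positive formal charge; O6 is singly bonded to O4, which carries the negative formal charge. Its partner is water, in which O2 bears H2 and a second, unnamed hydrogen. The right side holds one neutral molecule, hydroxymethyl hydroperoxide. H2 passes from O2 to O4, and C8-O6 drops to a single bond. In the product, C8 bears two hydrogens, a hydroxyl group built on O2, and a hydroperoxide group running from O6 through O4 to H2.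

All energies are electronic energies in the gas phase; one set of geometries, optimised at B3LYP-D3(BJ)/def2-SVP, serves both levels; reaction energies are differences between the separate, relaxed molecules of the two sides. From B3LYP/def2-SVP to B3LYP-D3(BJ)/def2-SVP this step's reaction energy goes from -52.1 kcal/mol to -53.7 kcal/mol; the shift is -1.6 kcal/mol. In this class, with 95 steps counted, shifts run from -6.9 kcal/mol to -2.8 kcal/mol in eight cases of ten, with a median of -4.5 kcal/mol; among those counted, this step lies over that span. On a further step of the class, take 4.5 kcal/mol off its reaction energy at B3LYP/def2-SVP to estimate the one at B3LYP-D3(BJ)/def2-SVP, allowing 2.4 kcal/mol, that span's farthest reach from its median; it is the shift's spread that the margin measures: how near either level comes to the true value is another matter. For this step the rule yields -52.1 kcal/mol less 4.5 kcal/mol, that is -56.6 kcal/mol; the value computed at B3LYP-D3(BJ)/def2-SVP is -53.7 kcal/mol; the two values lie 2.9 kcal/mol apart, outside the margin.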